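What has to be made and broken in the step `C[C@@:6]1(c2ccc(Br)cc2)[CH2:9][C:5](=O)[O:1]1>>C[C:6](c1ccc(Br)cc1)=[CH2:9].O=[C:5]=[O:1]`?

C9-C5 and C6-O1 break, while C9-C6 and O1-C5 each rise to a double bond. The step drawn here, read from left to right, is a loss of carbon dioxide from a beta-lactone ([2+2] cycloreversion to an alkene).

The reactant is a lactone whose ring has four members, one oxygen and three carbons. The ring oxygen O1 is bonded to the carbonyl carbon C5 and to C6, and the methylene carbon C9 links C5 to C6. C5 also carries the carbonyl oxygen, which bears no label. C6 carries a methyl group and a para-bromophenyl group, and it is drawn as a stereocentre with a defined configuration. The product side consists of two separate molecules. One is the alkene `[CH2:9]=[C:6](C)c1ccc(Br)cc1`, with C9 as its methylene end and C6 as the carbon bearing the methyl and para-bromophenyl groups. C6 has three neighbours there, and the stereocentre drawn in the reactant is gone. The other molecule is carbon dioxide, `O=[C:5]=[O:1]`, with C5 standing between O1 and the former carbonyl oxygen.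

All energies are electronic energies in the gas phase; a reaction energy is the difference between the separate, relaxed molecules of the two sides; the geometries come from B3LYP-D3(BJ)/def2-SVP and stay the same at both levels. This step's reaction energy is -12.7 kcal/mol at B3LYP/def2-SVP and -8.7 kcal/mol at B3LYP-D3(BJ)/def2-SVP; that is a shift of +4.0 kcal/mol. Among the 172 steps counted for this class, the median shift is +4.2 kcal/mol, with eight of ten between +3.4 kcal/mol and +4.8 kcal/mol; this step, one of those counted, lies inside that span. On a further step of the class, add 4.2 kcal/mol to its reaction energy at B3LYP/def2-SVP to estimate the one at B3LYP-D3(BJ)/def2-SVP, allowing 0.8 kcal/mol, as far as that span reaches from the median; what the margin covers is the shift's spread among the counted steps, not the error of either level. Applied to this step, the rule turns -12.7 kcal/mol into -8.5 kcal/mol (plus 4.2 kcal/mol); at B3LYP-D3(BJ)/def2-SVP the calculation gives -8.7 kcal/mol; the difference, 0.2 kcal/mol, is inside the margin.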